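The forecaster reasoned first from the drawn structures of the step. Here they are: `c1oc2c(cc(c(C)c2)OC)c1/[CH:6]=[N:9]\c1ccc(cc1)F.[OH:1][C:4](=O)[C@@H]1CCC[N:11]1[C:7]1CCOC[CH:8]=1>>c1c(ccc([NH:9][C@H:6]([C@@H:8]2COCC/[C:7]2=[N+:11]2\[C@H]([C:4](=O)[O-:1])CCC2)c2coc3c2cc(OC)c(C)c3)c1)F`

What happens here is an addition of a proline enamine to an imine.

What can be read off the drawing? C6-C8 and N9-H1 form, and H1-O1 breaks. In the product N11 carries a formal positive charge and O1 carries a formal negative charge.

How should the bonds be arranged at the saddle point? The forecaster thought that C8 would attack C6 while the acid delivered H1 to N9. The forecaster judged the imine carbon moderately electrophilic. The forecaster reasoned that the fused ring would lower its reactivity. The forecaster argued that attack without protonation would build a poorly stabilised negative charge on N9. The forecaster concluded that the proton transfer should run alongside formation of the carbon-carbon bond.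

Where should H1 stand? The forecaster judged N9 to be considerably more basic than a carboxylate oxygen, but that is wrong for the neutral imine and holds only once negative charge has built up on N9. The forecaster reasoned that receiving the proton would activate the electrophile. H1 was expected to sit slightly nearer N9 than O1. The oxygen-hydrogen bond should be clearly stretched, and the new nitrogen-hydrogen bond should be fairly short.

How high should the barrier be? The forecaster argued that in the gas phase the separating charges would have only their close ion pairing for support. The forecaster assumed some electronic cost from this separation. The forecaster reasoned that the contact between enamine and imine would offset much of that cost. The electronic energy of the transition state was expected to lie close to that of the separated partners. The forecaster assumed a further free energy cost for joining two molecules into one ordered structure. The forecaster inferred its barrier from these two terms.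

What does the calculation give for the height of the step? The neural network potential OrbMol v2 produced energies and coordinates. Throughout, gas-phase free energy (1 atm, 298 K, Grimme's treatment of low modes) is meant, counted from the separate molecules. The climb comes out as an 18.9 kcal/mol barrier. The blind guess of 18.0 kcal/mol for the barrier proved 0.9 kcal/mol too low. One starting conformer stands behind the barrier.

And the two sides of the step? Next comes a reaction energy of 4.0 kcal/mol, between the separate, relaxed molecules of both sides.

What does the transition state look like around the new carbon-carbon bond? Here Wiberg bond orders come from GFN2-xTB. The computed structure has C6-C8 at 2.19 Å at the saddle and a bond order of 0.34 for C6-C8. The product has C6-C8 of length 1.57 Å at the product end of the path. Two bonds of the enamine unit show a bond order of 1.36 for C7-C8 at the saddle and a bond order of 1.38 for N11-C7. The imine and acid units show a bond order of 1.35 for C6-N9 and a bond order of 1.42 for O1-C4.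

Where does H1 stand? The bond to nitrogen comes next, and the computation returns a bond order of 0.74 for N9-H1. Its lengths are N9-H1 at 1.02 Å in the path's last minimum and N9-H1 at 1.07 Å at the transition state. The guess of 1.21 Å for N9-H1 lay 0.14 Å too long.

What remains of the bond to oxygen? The computed structure shows a bond order of 0.15 for H1-O1. The lengths here are H1-O1 at 0.99 Å in the path's first minimum and H1-O1 at 1.53 Å in the transition state. The guess of 1.30 Å for H1-O1 turned out 0.23 Å too short. The potential was trained to match ωB97M-V with def2-TZVPD. The energy of the saddle point was lowered by three tenths of a kcal/mol, a shift fitted to DFT on like steps.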